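Three bonds are at stake in `FC(F)(F)OC[C:6]#[CH:5].Cl[B:1](Cl)[Cl:4]>>FC(F)(F)OC/[C:6](=[CH:5]/[Cl:4])[B:1](Cl)Cl`: C6-B1 forms, C5-Cl4 forms, and B1-Cl4 breaks. The drawn structures show what each atom brings to the step. C6 is the inner alkyne carbon, joined to the methylene group that carries the oxygen and its trifluoromethyl group, and C5 is the terminal alkyne carbon with its hydrogen. B1 carries three chlorine atoms on the left, Cl4 among them, and two on the right. Cl4 thus passes from boron to C5, and boron takes up C6. C6-C5 is drawn as a triple bond on the left and as a double bond on the right, where C6 bears boron and the methylene group and C5 bears Cl4 and hydrogen. As drawn, from left to right, this step is a haloboration of an alkyne, boron and the halogen adding to one side over four centres.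

The saddle point of this step and the minima on both sides were optimised at B3LYP-D3(BJ)/def2-SVP, and every other level discussed here is a single point on those geometries. Three questions are open. How high does the saddle point stand above the separated alkyne and boron compound? What energy lies between the two sides of the drawn equation? And how far do these values differ from level to level?

To begin, unless something else is named, an energy here is an electronic energy at B3LYP-D3(BJ)/def2-SVP in the gas phase, and a barrier is counted from the separated molecules. The calculation gives a barrier of 12.5 kcal/mol in electronic energy above the separated molecules at B3LYP-D3(BJ)/def2-SVP in the gas phase. For the two sides of the equation it yields a reaction energy in electronic energy between the separate, relaxed molecules of the two sides at B3LYP-D3(BJ)/def2-SVP in the gas phase that comes to -23.1 kcal/mol. These two values serve as the reference for each shift discussed below.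

Consider now a level that shares its basis set with the geometry's own level. What does this level make of the same saddle point? It returns a barrier of 20.3 kcal/mol in electronic energy above the separated molecules at B3LYP/def2-SVP//B3LYP-D3(BJ)/def2-SVP in the gas phase. The two sides of the equation are separated by a reaction energy in electronic energy between the separate, relaxed molecules of the two sides at B3LYP/def2-SVP//B3LYP-D3(BJ)/def2-SVP in the gas phase that comes to -15.8 kcal/mol. Going from B3LYP-D3(BJ)/def2-SVP to B3LYP/def2-SVP//B3LYP-D3(BJ)/def2-SVP, in electronic energy in the gas phase, raises the barrier, counted from the separated molecules, by 7.8 kcal/mol.

The next question concerns the basis set alone, with the functional of the geometry's own level retained. Here the saddle point comes out with a barrier of 17.2 kcal/mol in electronic energy above the separated molecules at B3LYP-D3(BJ)/def2-TZVP//B3LYP-D3(BJ)/def2-SVP in the gas phase. Between the two sides stands a reaction energy in electronic energy between the separate, relaxed molecules of the two sides at B3LYP-D3(BJ)/def2-TZVP//B3LYP-D3(BJ)/def2-SVP in the gas phase that comes to -19.3 kcal/mol. Going from B3LYP-D3(BJ)/def2-SVP to B3LYP-D3(BJ)/def2-TZVP//B3LYP-D3(BJ)/def2-SVP, in electronic energy in the gas phase, raises the barrier, counted from the separated molecules, by 4.7 kcal/mol.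

The remaining level differs from the geometry's own level in both functional and basis set. On those geometries the calculation returns a barrier of 17.5 kcal/mol in electronic energy above the separated molecules at M06-2X/6-311+G(d,p)//B3LYP-D3(BJ)/def2-SVP in the gas phase. The two sides are separated by a reaction energy in electronic energy between the separate, relaxed molecules of the two sides at M06-2X/6-311+G(d,p)//B3LYP-D3(BJ)/def2-SVP in the gas phase that comes to -18.9 kcal/mol. Going from B3LYP-D3(BJ)/def2-SVP to M06-2X/6-311+G(d,p)//B3LYP-D3(BJ)/def2-SVP, in electronic energy in the gas phase, raises the barrier, counted from the separated molecules, by 5.0 kcal/mol.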